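`CN(C)c1ccc(C[S:7][O:2][CH2:9][C:3]#[CH:4])cc1`

A: Start with what is drawn. S7 carries a benzyl group whose ring has a dimethylamino group in the para position. O2 links S7 to the propargyl chain: C9 is the methylene, and C3 and C4 are the alkyne, with C4 at the terminal end.

B: And the reaction as drawn?

A: `CN(C)c1ccc(C[S:7][O:2][CH2:9][C:3]#[CH:4])cc1>>CN(C)c1ccc(C[S@:7]([CH:4]=[C:3]=[CH2:9])=[O:2])cc1`

B: What kind of step is that?

A: The step drawn here, read from left to right, is a [2,3]-sigmatropic rearrangement of a propargylic sulfenate to an allenyl sulfoxide.

B: Which bonds change?

A: C4-S7 forms and C9-O2 breaks. C3-C9 rises to a double bond, C3-C4 drops from a triple to a double bond, and O2-S7 gains double-bond character. At the transition state the reacting atoms form a ring of five atoms.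

B: What would one expect from the structures alone?

A: The forecaster reasoned that the sulfur should be nucleophilic and that the sulfur-oxygen single bond should be weak. Entry into the cyclic transition state should then cost little. The dimethylamino benzyl group should lower the barrier slightly, and the methylene should insulate it. Bending the linear alkyne toward an allene should cost more than the allylic case would.

B: And the energy of the whole step?

A: The forecaster argued that a strong sulfinyl bond and a new carbon-sulfur bond would outweigh the weak bonds lost. An allene should stand somewhat above a terminal alkyne, but the forecaster expected a clearly exothermic step.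

B: On what footing do we count energies?

A: Barriers are counted from the reactant at its lowest located minimum; unless something else is named they are given in electronic energy, in the gas phase, at ωB97M-V/def2-TZVP//B3LYP-D3(BJ)/def2-SVP.

B: How high is the climb?

A: The calculation finds a barrier in electronic energy above the reactant at its lowest located minimum at ωB97M-V/def2-TZVP//B3LYP-D3(BJ)/def2-SVP in the gas phase that comes to 21.2 kcal/mol. The blind forecast of 21.0 kcal/mol for the barrier in electronic energy above the reactant at its lowest located minimum at ωB97M-V/def2-TZVP//B3LYP-D3(BJ)/def2-SVP in the gas phase lies 0.2 kcal/mol under the calculated value and counts as a hit.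

B: Now the other kinds of energy, starting with zero-point energy.

A: That kind brings a barrier in electronic energy with zero-point energy above the reactant at its lowest located minimum at ωB97M-V/def2-TZVP//B3LYP-D3(BJ)/def2-SVP in the gas phase that comes to 20.1 kcal/mol. The enthalpy of activation is the difference in heat content between the saddle point and the reactant at constant pressure, with vibrational, rotational and translational energy included. For it we have a barrier in enthalpy above the reactant at its lowest located minimum at ωB97M-V/def2-TZVP//B3LYP-D3(BJ)/def2-SVP in the gas phase that comes to 19.6 kcal/mol.

B: And free energy?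

A: The harmonic treatment yields a barrier in free energy (harmonic, 1 atm) above the reactant at its lowest located minimum at ωB97M-V/def2-TZVP//B3LYP-D3(BJ)/def2-SVP in the gas phase that comes to 21.6 kcal/mol. Handling the low modes after Grimme yields a barrier in free energy (low modes after Grimme, 1 atm) above the reactant at its lowest located minimum at ωB97M-V/def2-TZVP//B3LYP-D3(BJ)/def2-SVP in the gas phase that comes to 20.8 kcal/mol. Moving the standard state brings a barrier in free energy (harmonic, 1 M) above the reactant at its lowest located minimum at ωB97M-V/def2-TZVP//B3LYP-D3(BJ)/def2-SVP in the gas phase that comes to 21.6 kcal/mol. The Grimme treatment at that standard state brings a barrier in free energy (low modes after Grimme, 1 M) above the reactant at its lowest located minimum at ωB97M-V/def2-TZVP//B3LYP-D3(BJ)/def2-SVP in the gas phase that comes to 20.8 kcal/mol.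

B: Same geometries, other functionals?

A: The barrier in electronic energy above the reactant at its lowest located minimum in the gas phase, always with the saddle point and the minima on both sides as optimised at B3LYP-D3(BJ)/def2-SVP, comes to 20.9 kcal/mol at B3LYP-D3(BJ)/def2-SVP, 25.7 kcal/mol at M06-2X/6-31G(d), 15.4 kcal/mol at PBE0-D3(BJ)/def2-TZVP, 25.7 kcal/mol at ωB97X-D/def2-SVP and 21.2 kcal/mol at ωB97M-V/def2-TZVP.

B: Measured against the level of the geometry?

A: Going from B3LYP-D3(BJ)/def2-SVP to M06-2X/6-31G(d)//B3LYP-D3(BJ)/def2-SVP, in electronic energy in the gas phase, raises the barrier, counted from the reactant at its lowest located minimum, by 4.8 kcal/mol. Then, going from B3LYP-D3(BJ)/def2-SVP to ωB97X-D/def2-SVP//B3LYP-D3(BJ)/def2-SVP, in electronic energy in the gas phase, raises the barrier, counted from the reactant at its lowest located minimum, by 4.8 kcal/mol. Finally, going from B3LYP-D3(BJ)/def2-SVP to PBE0-D3(BJ)/def2-TZVP//B3LYP-D3(BJ)/def2-SVP, in electronic energy in the gas phase, lowers the barrier, counted from the reactant at its lowest located minimum, by 5.5 kcal/mol.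

B: Where does the step lead?

A: The path ends with a reaction energy of -4.7 kcal/mol in electronic energy between the minima at the two ends of the path at ωB97M-V/def2-TZVP//B3LYP-D3(BJ)/def2-SVP in the gas phase. Beside it stands a reaction energy of 2.1 kcal/mol in electronic energy between the minima at the two ends of the path at B3LYP-D3(BJ)/def2-SVP in the gas phase. Next comes a reaction energy of -4.7 kcal/mol in electronic energy between the separate, relaxed molecules of the two sides at ωB97M-V/def2-TZVP//B3LYP-D3(BJ)/def2-SVP in the gas phase. The blind forecast of -17.0 kcal/mol for the reaction energy in electronic energy between the separate, relaxed molecules of the two sides at ωB97M-V/def2-TZVP//B3LYP-D3(BJ)/def2-SVP in the gas phase lies 12.3 kcal/mol under the calculated value.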